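The benzene ring of `[CH2:2]=[CH:5][O:8][CH2:4][C:7]#[C:1]c1cccc(C#N)c1` carries a cyano group and, meta to it, an alkyne, so the ring sits directly on the alkyne carbon C1. The reaction as drawn is `N#Cc1cccc([C:1]#[C:7][CH2:4][O:8][CH:5]=[CH2:2])c1>>N#Cc1cccc([C:1]([CH2:2][CH:5]=[O:8])=[C:7]=[CH2:4])c1`. The step drawn here, read from left to right, is a propargyl Claisen-type [3,3]-sigmatropic rearrangement to an allene.

C1 bears the ring and is triply bonded to C7. C7 has no hydrogen, and its other neighbour is C4, a methylene carbon. C4 is tied to the ether oxygen O8, and O8 to C5, a vinyl carbon with one hydrogen. C5 is double-bonded to C2, the vinyl end, which carries two hydrogens and no other group. Read along the chain, the six atoms C1, C7, C4, O8, C5 and C2 run in one unbranched line, with the ring on one end and only hydrogens on the other atoms. On the ring, one carbon with its hydrogen lies between the carbon that bears the cyano group and the carbon that bears C1. The cyano group and the ring keep all their bonds.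

The two ends of the line have to meet. C2-C1 forms, a new carbon-carbon bond between the vinyl end and the ring-bearing alkyne carbon. O8-C4 breaks, and the ether link is gone. C5-O8 rises to a double bond and C2-C5 drops to a single bond. C4-C7 rises to a double bond, and C7-C1 drops from a triple to a double bond. At the saddle point the reacting atoms form a ring of six atoms. In the product `[CH2:4]=[C:7]=[C:1]([CH2:2][CH:5]=[O:8])c1cccc(C#N)c1`, C1 bears the benzene ring and a new methylene arm, C2, that ends in the aldehyde at C5, while C7 is the middle carbon of an allene with C4 as its methylene end.

Gas phase, electronic energies, barriers from the reactant at its lowest located minimum; the geometries come from B3LYP-D3(BJ)/def2-SVP. -4.0 kcal/mol: by so much this step's barrier moves from B3LYP/def2-SVP, 33.5 kcal/mol, to B3LYP-D3(BJ)/def2-SVP, 29.5 kcal/mol. Eight of ten of the 113 steps of its class computed alike show a move between -4.0 kcal/mol and -1.1 kcal/mol, with a median of -2.3 kcal/mol: this step lies at the lower edge of that span. Add the class's median to a barrier at B3LYP/def2-SVP: in eight of ten or more of these steps the sum lay within 1.7 kcal/mol of the barrier at B3LYP-D3(BJ)/def2-SVP; on a next step of the class allow for as much. This step's own sum, 31.2 kcal/mol, misses its barrier at B3LYP-D3(BJ)/def2-SVP by 1.7 kcal/mol: within the allowance; without the median added the miss is 4.0 kcal/mol; this step is one of the 113 steps counted.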